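We start at the board with the step as drawn: `CC(C)[C:6](=[CH2:7])[CH2:3][O:5][C:4]#[N:1]>>CC(C)[C:6]([CH2:7][N:1]=[C:4]=[O:5])=[CH2:3]`. C3 is a methylene carrying O5, and O5 carries the cyano group through C4, with N1 at its terminus. C3 is also bonded to C6, which bears the isopropyl group and is double-bonded to C7, a methylene end. We count round the reacting atoms: N1, C4, O5, C3, C6 and C7, a ring of six atoms at the transition state. N1-C7 forms and O5-C3 breaks. C6-C7 drops to a single bond and N1-C4 drops from a triple to a double bond, while C3-C6 rises to a double bond and C4-O5 rises to a double bond. The isopropyl group stays on C6.

As drawn, from left to right, this step is a [3,3]-sigmatropic rearrangement of an allylic cyanate or thiocyanate to an isocyanate or isothiocyanate.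

What would we say from the structures alone? The forecaster reasoned that nothing else would change, so it expected a single passage with no intermediate. The forecaster judged the cyanate to be a high-energy linkage and the isocyanate to be the more stable unit. A step running so strongly downhill should reach a transition state resembling the reactant, and the forecaster concluded that it would be early. The forecaster thought O5-C3 would be the weak, polarized link. Charge should delocalize from the cyanate fragment toward nitrogen, and C3 should bear partial positive character beside the alkene. The forecaster expected O5-C3 to loosen ahead of N1-C7 forming. It reasoned that allylic migrations should be easy and the energy balance favourable, and it expected a barrier to match.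

Now we walk the path, and we write two conventions in the corner of the board. Unless something else is named, barriers are counted from the minimum at the reactant end of the path and given in electronic energy, in the gas phase, at B3LYP-D3(BJ)/def2-SVP. The bond orders are of Wiberg's kind, in the IAO basis.

We keep our eyes on N1-C7 and O5-C3 as we go: the point at 24% of the stretch of the path in which the bonds change has an electronic energy at B3LYP-D3(BJ)/def2-SVP in the gas phase of 14.4 kcal/mol above the minimum at the reactant end of the path, with 2.54 Å for N1-C7 (bond order 0.12), 1.90 Å for O5-C3 (0.47).

Where does the transition state lie? The transition state is reached at 34% of the stretch of the path in which the bonds change. The blind forecast that the transition state would be early holds: early or late is judged here by the bond orders: on average the two forming and breaking bonds have come 39% of their way at the transition state (early under 40%, late over 60%), which makes it early; the place on the way, in per cent of the stretch, is a second measure. O5-C3 is further along than N1-C7 at the transition state.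

How high is that saddle point? The calculation gives a 19.4 kcal/mol barrier at ωB97M-V/def2-TZVP//B3LYP-D3(BJ)/def2-SVP in the gas phase, in electronic energy, above the minimum at the reactant end of the path. Beside it we write a 15.2 kcal/mol barrier at B3LYP-D3(BJ)/def2-SVP in the gas phase, in electronic energy, above the minimum at the reactant end of the path. The blind forecast of 23.0 kcal/mol for the barrier in electronic energy above the minimum at the reactant end of the path at B3LYP-D3(BJ)/def2-SVP in the gas phase lies 7.8 kcal/mol over the calculated value.

Do the two bonds change together or one after the other? The blind forecast that O5-C3 would change before N1-C7 along the path holds: along the path O5-C3 changes before N1-C7. We put figures on that sequence: O5-C3 has made half of its change by 28% of the stretch of the path in which the bonds change, and N1-C7 has made half of its change by 62% of that stretch.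

How many stages does the path have? The blind forecast that the path would run in one stage holds: the path has a single stage.

We go on along the path and read N1-C7 and O5-C3 once more: the point at 50% of the stretch of the path in which the bonds change has an electronic energy at B3LYP-D3(BJ)/def2-SVP in the gas phase of 12.7 kcal/mol above the minimum at the reactant end of the path, with 2.21 Å for N1-C7 (bond order 0.35), 2.24 Å for O5-C3 (0.18).

From the point at 50% of that stretch the energy has 42.3 kcal/mol yet to fall to the minimum at the product end of the path. For the whole step we write down a reaction energy of -29.6 kcal/mol at B3LYP-D3(BJ)/def2-SVP in the gas phase, in electronic energy, between the minima at the two ends of the path.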